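What did the forecaster have in front of it? It had the structures and the bonds that change. It had no computed energy and no computed length. I put myself in that seat and write the step down as drawn: `O(C)c1c(N2CCN(Cn3c4[n:6]cccc4oc3=O)CC2)cccc1.[CH3:3][Cl:7]>>N1(c2c(cccc2)OC)CCN(CC1)Cn1c2[n+:6](cccc2oc1=O)[CH3:3].[Cl-:7]`

The drawing shows an SN2 attack on an alkyl halide by a pyridine-type nitrogen.

I read the drawing. N6 is a ring nitrogen in a six-membered ring of the fused system. C3 is the methyl carbon, and it carries Cl7. N6-C3 forms. C3-Cl7 breaks. The reactants are neutral, and the products are a cation and a chloride anion.

Now the forecaster's reasoning. It pictured N6 attacking C3 from the rear in a single displacement. It pictured two neutral partners becoming an ion pair, with growing charge separation. The forecaster judged N6 to be only a moderate nucleophile. It reasoned that the fused cyclic carbamate should make N6 less basic than plain pyridine. It expected a nearby methylene substituent to raise the barrier slightly. It expected the large, polarisable substrate to give some compensation by spreading the positive charge. For the geometry, the forecaster assumed a stretched carbon-chlorine bond and a forming nitrogen-carbon bond noticeably longer than its final value. It reasoned that a weaker nucleophile should push the transition state slightly later in chloride departure. The forecaster concluded with one figure for the barrier and one for each of the two bonds.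

I turn to the calculation.

Coordinates and energies are those of OrbMol v2 (a neural network potential).

Here counting starts at the complex of both partners, in gas-phase free energy (298 K, 1 atm, low modes treated after Grimme), unless noted.

How high is the climb? This step has a barrier that comes to 39.1 kcal/mol. The blind guess of 32.0 kcal/mol for the barrier lay 7.1 kcal/mol too low. The path began from one starting conformer.

Next I ask about the bonds. Here GFN2-xTB yielded both the charges and the Wiberg bond orders.

At the saddle point I find N6-C3 with a bond order of 0.41 in the transition state and C3-Cl7 with a bond order of 0.50.

Where has the charge gone? The substrate has given up charge at the saddle point, and the chloromethane has taken up charge at the saddle point.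

I take the breaking bond now. The computation gives a C3-Cl7 separation of 1.79 Å at the start of the path. Beside it stands C3-Cl7 measuring 2.36 Å at the transition state. The guess of 2.42 Å for C3-Cl7 turned out 0.06 Å too long.

I take the forming bond now. The product has N6-C3 measuring 1.47 Å at the path's end. Beside it stands N6-C3 measuring 1.90 Å in the transition structure. The forecast of 1.97 Å for N6-C3 ended up 0.07 Å too long. The potential approximates ωB97M-V with def2-TZVPD.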